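Start at the reacting end of `CN(C)C(=O)c1cc[c:6]([C:4](=O)[N:9]=[N+:7]=[N-:2])cc1`. Ring carbon C6 carries the carbonyl carbon C4, and C4 holds a doubly bonded oxygen and the azide chain. That chain runs from N9 through N7 to N2, with a formal positive charge on N7 and a formal negative charge on N2. These same neighbours stand around the reacting atoms in all five members.

What must happen to these atoms? The reaction as drawn is `CN(C)C(=O)c1cc[c:6]([C:4](=O)[N:9]=[N+:7]=[N-:2])cc1>>CN(C)C(=O)c1cc[c:6]([N:9]=[C:4]=O)cc1.[N:7]#[N:2]`. C6-N9 forms, while C6-C4 and N9-N7 break. C4-N9 rises to a double bond, and N7-N2 rises to a triple bond. N7 and N2 leave as a molecule of dinitrogen, and N9 stays behind in an isocyanate. The ring thus moves from C4 to N9.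

Where do the members differ? Only in the group on the ring carbon across the ring from C6. None of the varied groups touches C4, N9, N7 or N2. Two members attach that group through a carbonyl carbon. In the dimethylcarbamoyl member, drawn above, this carbon bears a nitrogen with two methyl groups, and in the trifluoroacetyl member, `[N-]=[N+]=NC(=O)c1ccc(C(=O)C(F)(F)F)cc1`, it bears a trifluoromethyl group. The trifluoromethoxy member, `[N-]=[N+]=NC(=O)c1ccc(OC(F)(F)F)cc1`, attaches its group through oxygen. The trimethylsilyl member, `C[Si](C)(C)c1ccc(C(=O)N=[N+]=[N-])cc1`, attaches through silicon, and the isobutyl member, `CC(C)Cc1ccc(C(=O)N=[N+]=[N-])cc1`, through a methylene carbon.

What should a group at that distance do to the barrier? The forecaster reasoned that C6 would carry its bonding electrons toward an electron-poor nitrogen and that the ring would take up partial positive charge. It reasoned that the group on the ring would therefore set the barrier, with donors lowering it and acceptors raising it. The forecaster expected that the isobutyl member would have the lowest barrier as a simple alkyl donor. The nearly neutral trimethylsilyl group should sit just above it. The forecaster expected that the trifluoromethoxy member would come next because its oxygen lone pairs would partly offset the inductive pull. The dimethylcarbamoyl group should rank above that as a carbonyl conjugated with the ring, with its amide nitrogen expected to damp the effect. The forecaster expected that the trifluoroacetyl member would have the highest barrier because the trifluoromethyl group would make its carbonyl hungrier for electrons.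

The barriers come next. The level is ωB97M-V/def2-TZVP//B3LYP-D3(BJ)/def2-SVP in the gas phase and the energies are given in electronic energy, unless something else is named; a barrier is counted from the reactant at its lowest located minimum. On the five barriers: the blind forecast that the barriers would rise in the order the isobutyl member, the trimethylsilyl member, the trifluoromethoxy member, the dimethylcarbamoyl member and the trifluoroacetyl member stays open: the calculation does not settle it: in rising order of the barrier in electronic energy above the reactant at its lowest located minimum at ωB97M-V/def2-TZVP//B3LYP-D3(BJ)/def2-SVP in the gas phase: the trifluoroacetyl member, 31.7 kcal/mol, and the dimethylcarbamoyl member, 31.8 kcal/mol, and the trimethylsilyl member, 31.8 kcal/mol, and the isobutyl member, 32.1 kcal/mol, and the trifluoromethoxy member, 32.1 kcal/mol, about the same. Across the series the calculation has a range of 0.4 kcal/mol between the lowest and the highest value of the barrier in electronic energy above the reactant at its lowest located minimum at ωB97M-V/def2-TZVP//B3LYP-D3(BJ)/def2-SVP in the gas phase in the series.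

How do the two sides of the reaction compare from member to member? In rising order of the reaction energy in electronic energy between the separate, relaxed molecules of the two sides at ωB97M-V/def2-TZVP//B3LYP-D3(BJ)/def2-SVP in the gas phase: the trifluoroacetyl member, -54.7 kcal/mol; the dimethylcarbamoyl member, -53.3 kcal/mol, and the trimethylsilyl member, -53.1 kcal/mol, and the trifluoromethoxy member, -52.6 kcal/mol, and the isobutyl member, -52.3 kcal/mol, about the same.

What does the saddle point look like? The charges are IAO charges and the bond orders are of Wiberg's kind, in the IAO basis, at B3LYP-D3(BJ)/def2-SVP. The optimised geometry has lengths of 2.12 Å for C6-N9 and 1.56 Å for C6-C4 and 1.76 Å for N9-N7 at the transition state of the dimethylcarbamoyl member. Which length can be followed through the other members? Take N9-N7, the bond that lets dinitrogen go. The other carbonyl-linked group comes with N9-N7 at 1.78 Å at the transition state of the trifluoroacetyl member. The oxygen-linked group has N9-N7 at 1.77 Å at the transition state of the trifluoromethoxy member. The silicon-linked and methylene-linked groups come with N9-N7 at 1.76 Å at the transition state of the trimethylsilyl member and N9-N7 at 1.75 Å at the transition state of the isobutyl member.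

How do the changing bonds stand against one another? At the transition state of the dimethylcarbamoyl member, N9-N7 is further along than C6-N9. At the transition state of the dimethylcarbamoyl member, C6-C4 is less advanced than N9-N7. The transition state is early in all five members. For the two bonds at C6, at the transition state of the trifluoromethoxy member, C6-C4 and C6-N9 are about equally far along.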